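The bonds to be made and broken are read from the labelled reaction `O=[N+]([O-])c1cccc([C:6]([CH:7]=[C:1]=[O:4])=[O:2])c1.C[C:3]#[CH:10]>>C[c:3]1[c:1](=[O:4])[cH:7][c:6](-c2cccc([N+](=O)[O-])c2)[o:2][cH:10]1`: O2-C10 and C1-C3 form, and none breaks outright. As drawn, from left to right, this step is a [4+2] cycloaddition of an alpha-oxoketene with an alkyne to a 4H-pyran-4-one. The oxoketene `O=[N+]([O-])c1cccc([C:6]([CH:7]=[C:1]=[O:4])=[O:2])c1` carries a chain of three carbon atoms on an aromatic ring: C6 is bonded to the ring and doubly bonded to O2, C7 bears one hydrogen and is singly bonded to C6, and C1 is doubly bonded to both C7 and O4. The aromatic ring bears a nitro group meta to C6. The alkyne `C[C:3]#[CH:10]` is propyne, with a triple bond between C10 and C3; C10 bears a hydrogen and C3 bears a methyl group. In the product `C[c:3]1[c:1](=[O:4])[cH:7][c:6](-c2cccc([N+](=O)[O-])c2)[o:2][cH:10]1`, O2 is bonded to C10, the carbon with the hydrogen, and C1 is bonded to C3, the carbon with the methyl group, and a six-membered ring of O2, C10, C3, C1, C7 and C6 is closed. O2-C6 drops to a single bond, C7-C1 drops to a single bond, and C6-C7 rises to a double bond. C10-C3, triple in the alkyne, is a double bond in the product. The methyl group stands on C3, beside the carbonyl carbon C1, and the nitrophenyl group stands on C6, beside O2. The barriers told here are electronic energies, all at B3LYP-D3(BJ)/def2-SVP; every structure stays as optimised in the gas phase; a solvent model changes the energy alone; barriers are heights above the separated molecules. This step has a barrier of 16.2 kcal/mol in the gas phase and one of 19.4 kcal/mol in a conductor-like polarizable continuum model of acetonitrile; that makes a shift of +3.2 kcal/mol. Looking at all 277 counted steps of this class, the same change of medium shifts the barrier by +2.6 kcal/mol in the median, and by +1.4 kcal/mol to +3.3 kcal/mol in eight of ten; this step belongs to those counted and lies within that span. If a further step of this class is in question, its barrier in the gas phase plus 2.6 kcal/mol stands for the one in the conductor-like model of acetonitrile, the margin being 1.2 kcal/mol, the span's greatest distance from the median; no error of a continuum model is in that margin, only the spread of the shift. Taking this step as the case, 16.2 kcal/mol plus 2.6 kcal/mol is 18.8 kcal/mol; in the conductor-like model of acetonitrile the calculation finds 19.4 kcal/mol, and that leaves 0.6 kcal/mol, inside the margin; without the 2.6 kcal/mol of the rule the gap is 3.2 kcal/mol. On the same geometries the more reliable ωB97M-V/def2-TZVP gives this step a gas-phase barrier of 24.4 kcal/mol.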